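`CS[C:6](=[S:3])[O:8][C:2](C)(CCOC(C)=O)[CH3:4]`

H4-S3, H4-C4 and C2-O8 are the bonds to keep an eye on in `CS[C:6](=[S:3])[O:8][C:2](C)(CCOC(C)=O)[CH3:4]>>CS[C:6]([SH:3])=[O:8].CC(=O)OCC[C:2](C)=[CH2:4]`. The step drawn here, read from left to right, is a Chugaev elimination. Left side, one molecule. C6 is a thiocarbonyl carbon: it carries a methylthio group, a double bond to S3 and a single bond to O8. O8 links C6 to C2. C2 has four partners: O8, the methyl carbon C4, a second methyl group, and a two-carbon chain that ends in an acetate ester. Right side, two molecules. One is small and built on C6, which carries the methylthio group, a thiol sulfur S3 with the former H4 on it, and a double bond to O8. The other is an alkene with C2 and C4 as its double-bonded pair: C4 is a terminal methylene end, and C2 holds the second methyl group and the chain with its acetate ester. H4 passes from C4 to S3, and H4-S3 is the new bond. C2-O8 breaks, which takes O8 off C2. C4-C2 rises to a double bond. O8-C6 rises to a double bond, and C6-S3 drops to a single bond. At the transition state the reacting atoms S3, C6, O8, C2, C4 and H4 form a ring of six atoms. All energies are electronic energies in the gas phase; by reaction energy is meant the difference between the separate, relaxed molecules of the two sides; the geometries come from B3LYP-D3(BJ)/def2-SVP and stay the same at both levels. For this step the calculation gives a reaction energy of 5.2 kcal/mol at B3LYP/def2-SVP and of 16.2 kcal/mol at B3LYP-D3(BJ)/def2-SVP: the reaction energy shifts by +11.0 kcal/mol. Among the 224 steps counted for this class, shifts run from +5.5 kcal/mol to +10.0 kcal/mol in eight cases of ten, with a median of +7.8 kcal/mol; this step is among those counted and lies over that span. As to a further step of the class, the reaction energy at B3LYP-D3(BJ)/def2-SVP is estimated as the one at B3LYP/def2-SVP plus 7.8 kcal/mol, with a margin of 2.3 kcal/mol (how far that span reaches from its median); such a margin covers the move from one level to the other and says nothing of the error left at the second. This step by the rule: 5.2 kcal/mol plus 7.8 kcal/mol comes to 13.0 kcal/mol, where B3LYP-D3(BJ)/def2-SVP gives 16.2 kcal/mol, a gap of 3.2 kcal/mol, outside the margin; without the median shift the two values lie 11.0 kcal/mol apart.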